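Read as drawn, the reaction `C[C:5]1=[CH:3][C@H:1]2[C:11](=O)[O:2][C@@H:8]1[C:6](C1CC1)=[CH:4]2>>C[c:5]1[cH:3][cH:1][cH:4][c:6](C2CC2)[cH:8]1.O=[C:11]=[O:2]` carries its substituents unevenly around the two bonds that break. C8 bears one hydrogen and stands between C5 and C6, and each of these neighbours bears a group: C5 a methyl group, C6 a cyclopropyl group. C1 also bears one hydrogen, and it stands between C3 and C4, which bear hydrogen alone. C11 is a carbonyl carbon, joined to C1, to O2 and to its own carbonyl oxygen. O2 links C11 to C8. The two ends of this carbon-oxygen bridge therefore differ: C1 holds the bridge through carbon, and C8, the carbon flanked by the two groups, holds it through oxygen.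

The step drawn here, read from left to right, is a retro-Diels-Alder loss of carbon dioxide from the bicyclic adduct of a 2-pyrone and an alkyne.

The reactant `C[C:5]1=[CH:3][C@@H:1]2[CH:4]=[C:6](C3CC3)[C@H:8]1[O:2][C:11]2=O` has C1 and C8 as its bridgeheads. Three bridges of two atoms each run between them: C3 and C5, C4 and C6, C11 and O2. The molecule as drawn thus contains three six-membered rings. C3-C5 and C4-C6 are its two drawn double bonds, and the bridge through C11 and O2 is a cyclic ester group.

Two bonds break, C1-C11 and C8-O2, and the drawing shows no new bond between atoms that were apart. Cutting both frees C11 with its two oxygens as `O=[C:11]=[O:2]`, in which O2-C11 rises to a double bond. The six carbons C1, C3, C5, C8, C6 and C4 stay joined in their ring, and this ring is the benzene ring of `C[c:5]1[cH:3][cH:1][cH:4][c:6](C2CC2)[cH:8]1`. C1 and C8 each keep their hydrogen and end as ring carbons. The methyl group stays on C5 and the cyclopropyl group stays on C6, and the two stand meta to each other in the product, with C8 between them. The three carbons of the cyclopropyl ring bear no labels and take no part in the bond changes as drawn.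

A bond's progress is the share made of its change in Wiberg bond order from end to end of the path; the energies, electronic, in the gas phase, at B3LYP-D3(BJ)/def2-SVP, count from the minimum at the reactant end of the path. The barrier comes to 16.3 kcal/mol, the reaction energy to -50.1 kcal/mol. At the saddle point C1-C11 measures 1.74 Å (bond order 0.66) and C8-O2 measures 1.94 Å (bond order 0.45). The 372 steps of its class, computed alike, have a median of 39% for how far the two breaking bonds have come at the saddle point, and eight of ten lie between 36% and 41%; here it is 39% on the mean: this step lies inside that span. Of these steps the half with a reaction energy of -53.4 kcal/mol or under has its saddle points at a median of 39%, the other half at 39%: within a point of each other: in this class the two halves do not part; this step is of the less downhill half. Three classes, computed alike and ordered by their median reaction energies, each with that median and, behind it, the median of how far the bonds have come at its saddle points: this step's own class, 372 steps: -53.4 kcal/mol, 39%; 181 steps of the kind a Diels-Alder reaction of a 2-pyrone with an alkene: -14.4 kcal/mol, 40%; 147 steps of the kind a Nazarov cyclisation: -5.0 kcal/mol, 41%. In 0 of every 100 steps of this step's class the bond that stands in C1-C11's place is further along at the saddle point than the one in C8-O2's, in 83 the other way round; in 17 the two are level or no call can be made; in this step C8-O2 is the further along. A next step of this step's class has 3 points to allow for around the class's median: eight of ten or more of its steps keep within that. At the more reliable ωB97M-V/def2-TZVP the median reaction energy for the Diels-Alder reaction of a 2-pyrone with an alkene would be about -21 kcal/mol in place of -14.4 kcal/mol.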